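The bonds that have to be made and broken are read, by their atom labels, from the reaction as drawn: `N#Cc1cccc(/[C:9]([CH:7]=[CH2:1])=[CH:6]/[CH:3]=[C:4]=O)c1>>N#Cc1cccc([C:9]2=[CH:7][CH2:1][C:4](=O)[CH:3]=[CH:6]2)c1`. As drawn, from left to right, this step is a six-electron ring closure of a dienylketene to a cyclohexa-2,4-dienone. Only one bond is new, C4-C1, and none breaks; the other five bonds named here change their order. The reactant is an open chain of six carbons, C1, C7, C9, C6, C3 and C4, with three carbon-carbon double bonds in an unbroken conjugated row: C7-C1, C6-C9 and C4-C3. At one end of the chain stands C1, a methylene end that carries two hydrogens. At the other end stands C4, the central carbon of the ketene, which bears no hydrogen and holds a double bond to oxygen. C7, C6 and C3 each carry one hydrogen. C9 carries none; it bears the aryl ring, whose cyano group stands meta to the chain. The double bond C6-C9 is drawn with C7 and C3 cis to each other, and with the aryl ring trans to C3. C4-C1 forms between the two ends of the chain. C4-C3 drops to a single bond, and C3-C6 rises to a double bond. C6-C9 drops to a single bond, C9-C7 rises to a double bond, and C7-C1 drops to a single bond, all in the same step. No hydrogen changes its carbon, and neither the aryl ring nor the cyano group has a bond among these changes. New in the product is a six-membered carbocycle, in which C4 is a ketone carbon and C1 a ring methylene. B3LYP-D3(BJ)/def2-SVP for energies, geometries and harmonic frequencies alike, an ideal gas at 298.15 K and 1 atm; in this class one molecule passes through the saddle point, and barriers count from the minimum at the reactant end of the path. From electronic to Gibbs free energy a barrier adds three changes: zero-point energy, thermal enthalpy, and entropy times minus the temperature. A correction of +1.1 kcal/mol leads from 7.0 kcal/mol in electronic energy to 8.1 kcal/mol in free energy. The entropy term alone comes to +1.9 kcal/mol: a single molecule keeps its translation and nearly all its rotation on the way to the saddle point. In the 53 reactions counted for this class the median correction is +1.0 kcal/mol, four in five from +0.6 kcal/mol to +1.2 kcal/mol; here it lies inside that range. A margin of 0.4 kcal/mol around the electronic barrier plus 1.0 kcal/mol took in at least four in five of these reactions: keep it for a further reaction. Here: 7.0 kcal/mol plus 1.0 kcal/mol makes 8.0 kcal/mol, against 8.1 kcal/mol computed: 0.1 kcal/mol apart, inside the margin.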